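Notes on this step, for later. The forecaster could see the structures, the bonds that change, the level, the medium and what was asked; it could see no number from the calculation. The reaction as drawn: `CC(C)(C)c1ccc[c:8]([N+:6]#[C-:4])c1>>CC(C)(C)c1ccc[c:8]([C:4]#[N:6])c1`. As drawn, from left to right, this step is a rearrangement of an isocyanide to a nitrile.

Reading the drawing atom by atom. The ring is six-membered and carries a tert-butyl group meta to C8. On the left, C8 is bonded to N6, which has the formal plus charge, and N6 is triple-bonded to C4, which has the formal minus charge. On the right, C8 is bonded to C4, C4 is triple-bonded to N6, and no formal charges remain. So C8-C4 forms and C8-N6 breaks, while a triple bond between the other two atoms is drawn on both sides.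

The forecaster pictured a triangular arrangement with C8 bridging N6 and C4 roughly symmetrically. It reasoned that the ring should help the migrating carbon through its pi system. The forecaster judged that the tert-butyl group would be remote and weakly inductive, and that it should lower the barrier only marginally. The forecaster expected a barrier a little under that of an alkyl isocyanide. The forecaster expected C8-N6 to be clearly stretched at the transition state. It thought C8-C4 would be somewhat longer still, since the bridging carbon should sit slightly closer to nitrogen than to carbon. The forecaster concluded that the bridge would make the transition state central in geometry.

Now the calculation, starting with the height of the climb. Energies are given in electronic energy at B3LYP-D3(BJ)/def2-TZVP//B3LYP-D3(BJ)/def2-SVP in the gas phase, unless something else is named, and a barrier is counted from the minimum at the reactant end of the path. On the geometries optimised at B3LYP-D3(BJ)/def2-SVP, the saddle point's and those of the minima on both sides, the barrier in electronic energy above the minimum at the reactant end of the path in the gas phase comes to 42.1 kcal/mol at B3LYP-D3(BJ)/def2-SVP, 38.6 kcal/mol at B3LYP/6-31G(d), 38.4 kcal/mol at M06-2X/6-31G(d), 37.1 kcal/mol at ωB97M-V/def2-TZVP and 39.3 kcal/mol at B3LYP-D3(BJ)/def2-TZVP. The blind forecast of 37.0 kcal/mol for the barrier in electronic energy above the minimum at the reactant end of the path at B3LYP-D3(BJ)/def2-TZVP//B3LYP-D3(BJ)/def2-SVP in the gas phase lies 2.3 kcal/mol under the calculated value. The step as a whole carries a reaction energy in electronic energy between the minima at the two ends of the path at B3LYP-D3(BJ)/def2-TZVP//B3LYP-D3(BJ)/def2-SVP in the gas phase that comes to -20.9 kcal/mol.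

Next, the shape of the path. The path runs in one stage. The saddle point on it has a single imaginary frequency of 395i cm-1. C8-C4 makes up 19% of the stretching of the two forming and breaking bonds in the imaginary mode, and C8-N6 makes up 81% of the stretching of the two forming and breaking bonds in the imaginary mode.

Now the two bonds one at a time, beginning with the one that breaks. Its length starts from C8-N6 measuring 1.38 Å at the reactant end of the path and arrives at C8-N6 measuring 1.79 Å at the transition state. The forecast of 1.82 Å for C8-N6 is 0.03 Å longer than the calculated value and counts as a hit. The bond that forms comes in with C8-C4 measuring 1.64 Å. The forecast of 1.90 Å for C8-C4 is 0.26 Å longer than the calculated value. Next comes C8-C4 measuring 1.44 Å at the product end of the path.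

On to the bonding itself. The bond orders are of Wiberg's kind, in the IAO basis and the charges are IAO charges, at B3LYP-D3(BJ)/def2-SVP. Charges first, atom by atom. The migrating carbon shows a charge of 0.09 e on C8 at the reactant end of the path and a charge of 0.10 e on C8 at the transition state. The nitrogen shows a charge of -0.10 e on N6 at the reactant end of the path and a charge of -0.18 e on N6 at the transition state. The terminal carbon shows a charge of -0.08 e on C4 at the reactant end of the path and a charge of -0.07 e on C4 at the transition state. Bond orders come next, with a bond order of 0.69 for C8-C4 and a bond order of 0.44 for C8-N6. C8-C4 stands at 62% of its change in bond order, and C8-N6 stands at 60% of its change in bond order. The two forming and breaking bonds have made 61% of their change in bond order on average.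

That leaves the look of the saddle point. The blind forecast that the transition state would be central does not hold: this is a late transition state.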